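`c1ccc(O[C:3]([CH:5]=[C:2]=[O:9])=[O:7])cc1.COC[CH:6]=[O:10]>>COC[C@@H:6]1[O:7][C:3](Oc2ccccc2)=[CH:5][C:2](=[O:9])[O:10]1`

`Cl[C:3]([CH:5]=[C:2]=[O:9])=[O:7].COC[CH:6]=[O:10]>>COC[C@H:6]1[O:7][C:3](Cl)=[CH:5][C:2](=[O:9])[O:10]1`

Taken from left to right as drawn, each of the two reactions is a [4+2] cycloaddition of an alpha-oxoketene with a carbonyl compound to a 1,3-dioxin-4-one.

The single change from the phenoxy member to the chloro member is the group on C3: the phenoxy member carries a phenoxy group there, bound through its own oxygen, and the chloro member carries a chlorine atom. On the left-hand side of both members stand two molecules. One is the alpha-oxoketene, a chain in which C2 is doubly bound to O9 and to C5, and C5 is singly bound to C3, which is doubly bound to O7. The other is an aldehyde, with C6 doubly bound to O10 and carrying a methoxymethyl group. On the right-hand side stands one molecule, a six-membered ring of C6, O7, C3, C5, C2 and O10. Two bonds form in both members: O7-C6 and C2-O10. No pair of bonded atoms is parted. C3-C5 rises to a double bond, O7-C3 drops to a single bond, C5-C2 drops to a single bond, and C6-O10 drops to a single bond. The varied group stands on C3 on both sides, and so on an atom whose bonds change. On the right-hand side, C3 is a ring atom one bond from O7, an end of the new bond O7-C6, and two bonds from C2, an end of the new bond C2-O10.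

The structures of reactants and products were optimised once, at B3LYP-D3(BJ)/def2-SVP, and both levels use them; which member has the lower, that is the more negative, reaction energy is said only for differences above 1.0 kcal/mol; the four reaction energies are electronic energies, computed for the gas phase; either member's reaction energy is a difference between the separate, relaxed molecules of the two sides: right-hand side less left-hand side.

The phenoxy member's reaction energy at B3LYP/def2-SVP amounts to -17.0 kcal/mol, the chloro member's to -18.2 kcal/mol; the chloro member's reaction energy is the lower of the two, by 1.2 kcal/mol.

The phenoxy member has a reaction energy of -23.9 kcal/mol at B3LYP-D3(BJ)/def2-SVP, the chloro member one of -23.0 kcal/mol: a difference of 0.9 kcal/mol, too close to call.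

The difference, the chloro member's reaction energy less the phenoxy member's, is what a formal exchange would cost or give: the chloro member's reaction forwards together with the phenoxy member's backwards.

Putting B3LYP-D3(BJ)/def2-SVP in place of B3LYP/def2-SVP shifts the phenoxy member's reaction energy by -6.9 kcal/mol and the chloro member's by -4.8 kcal/mol; that takes the difference from -1.2 kcal/mol to +0.9 kcal/mol: a change of 2.1 kcal/mol.

In this class, where 828 pairs of 470 reactions are counted, the median shift of a reaction energy is 5.6 kcal/mol in size, the median change of a difference 0.5 kcal/mol; eight in ten differences change by 1.1 kcal/mol or less; ranking is possible at B3LYP/def2-SVP for 572 pairs: at B3LYP-D3(BJ)/def2-SVP the ranking comes out the same in 503, opposite in 1, too close to call in 68; this pair is one of the pairs counted for the class.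

For one more pair from the class, take the difference as it stands at B3LYP/def2-SVP and use that value at B3LYP-D3(BJ)/def2-SVP: eight pairs out of ten stay within 1.1 kcal/mol; the ranking is kept in 503 of 572 ranked pairs; single reaction energies are shifted at least twice as much, 5.6 kcal/mol against 0.5 kcal/mol in the median; agreement between the two settings is counted; the accuracy of either level is a separate matter.

The rule, applied to this pair, misses by 2.1 kcal/mol, outside the 1.1 kcal/mol allowed; at B3LYP/def2-SVP the lower reaction energy belongs to the chloro member; at B3LYP-D3(BJ)/def2-SVP the call is too close.

How often such an estimate holds was counted on some computed cases of the class; for further cases it may hold less often.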